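An azide group sits on the carbon next to the ring nitrogen of a pyridine in the step as drawn: `COc1cccc(-c2ccc[n:2][c:3]2[N:5]=[N+:6]=[N-:7])c1>>COc1cccc(-c2ccc[n:2]3[c:3]2[n:5][n:6][n:7]3)c1`.

The step drawn here, read from left to right, is an azide-tetrazole ring closure.

What is the molecule on the left? It is a pyridine with two substituents on neighbouring ring carbons. The ring nitrogen is N2, and the carbon beside it, C3, carries the azide group through N5. That chain runs on through N6 to its end, N7. The ring carbon next to C3 carries a phenyl ring with a methoxy group in the meta position.

Where do the formal charges stand? In the drawing of the reactant, N6 is positive and N7 is negative, and the molecule as a whole is neutral.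

What is the molecule on the right? It is bicyclic, with a six-membered ring fused to a five-membered tetrazole ring. That tetrazole ring is made up of C3 and the four nitrogens N2, N5, N6 and N7. The drawing of the product has no formal charges, and its atoms are those of the reactant.

Which bonds are new, and which are gone? N2-N7 forms: the end of the azide chain joins the ring nitrogen, and the new ring closes. No bond is drawn as breaking. C3-N5, a single bond on the left, gains double-bond character on the right.

The class is one in which one molecule becomes another; the level is B3LYP-D3(BJ)/def2-SVP in the gas phase, for geometries and harmonic frequencies too; both reaction energies are differences between the reactant and the product, each at its lowest located minimum, product side less reactant side.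

The correction of this step is +1.3 kcal/mol: its reaction energy is -2.4 kcal/mol in electronic energy and -1.1 kcal/mol with zero-point energy.

The correction is a change in zero-point energy, the energy that every vibration keeps even at absolute zero: as many molecules leave as entered, and what changes is how stiff the vibrations are.

Over 14,077 computed steps of every class in which one molecule becomes another (up to 26 non-hydrogen atoms), the middle one of the corrections is 0.0 kcal/mol; four in five stay between -0.9 kcal/mol and +1.8 kcal/mol; where no class is known, nothing is added to the electronic reaction energy; keep a margin of 1.8 kcal/mol.

+1.0 kcal/mol is the median correction of 401 counted steps of this one class; four in five of them lie from +0.9 kcal/mol to +1.7 kcal/mol; this step lies inside that range.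

Knowing the class sharpens the estimate: add 1.0 kcal/mol to the electronic reaction energy of a further step to reach the one with zero-point energy, margin 0.7 kcal/mol (how far that range reaches from its median); a margin here is on the correction alone, not on the reaction energy's own accuracy.

This step by the coarser rule: -2.4 kcal/mol unchanged, against -1.1 kcal/mol from the calculation, a gap of 1.3 kcal/mol, inside that rule's margin of 1.8 kcal/mol.

By the class's median, -2.4 kcal/mol plus 1.0 kcal/mol, the estimate for this step is -1.4 kcal/mol: a gap of 0.3 kcal/mol to the computed -1.1 kcal/mol, inside the class's margin of 0.7 kcal/mol; the nearer estimate is the class's.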